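`C[C:2](N)([NH2:6])[CH2:7]O[CH:9]=[CH2:1]`

I start with the ring in which the bonds change. Going round it: C1, C9, C7, C2, N6, H6, and back to C1. At the saddle point the reacting atoms form a ring of six atoms.

The reactant is `C[C:2](N)([NH2:6])[CH2:7]O[CH:9]=[CH2:1]`. I read it slowly. C2 carries a methyl group, two amino groups and the methylene C7. C7 is tied through oxygen to C9, and C9 is doubly bonded to the terminal carbon C1. N6 holds H6.

Now the changes, one by one. H6-N6 breaks. C1-H6 forms, and C1 ends as a methyl group. C9-C1 drops to a single bond. C9-C7 forms. The oxygen already joins C9 and C7, so a ring of three atoms closes: `O1[CH:9]([CH3:1])[CH2:7]1`. C7-C2 breaks, and the molecule splits into two fragments. C2-N6 rises to a double bond, which leaves `[H]/[N:6]=[C:2](\C)N`. Two bonds form, two break. That is the step, fixed.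

Next I need energies, and a convention for them: barriers are counted from the minimum at the reactant end of the path; unless something else is named they are given in electronic energy, in the gas phase, at B3LYP-D3(BJ)/def2-SVP. The saddle point and the minima on both sides were optimised at B3LYP-D3(BJ)/def2-SVP; every other level is a single point on those structures.

How high is the barrier at the level of the optimisation? What does each of the other levels give for the same saddle point? Taking the levels by name, the barrier in electronic energy above the minimum at the reactant end of the path in the gas phase, always with the saddle point and the minima on both sides as optimised at B3LYP-D3(BJ)/def2-SVP, comes to 66.0 kcal/mol at B3LYP-D3(BJ)/def2-SVP, 67.3 kcal/mol at B3LYP/def2-SVP and 71.0 kcal/mol at M06-2X/def2-TZVP.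

What about the energy of the step itself? With the optimisation's own level I get a reaction energy in electronic energy between the minima at the two ends of the path at B3LYP-D3(BJ)/def2-SVP in the gas phase that comes to 5.8 kcal/mol. Then comes a reaction energy in electronic energy between the minima at the two ends of the path at B3LYP/def2-SVP//B3LYP-D3(BJ)/def2-SVP in the gas phase that comes to 3.4 kcal/mol. The last level yields a reaction energy in electronic energy between the minima at the two ends of the path at M06-2X/def2-TZVP//B3LYP-D3(BJ)/def2-SVP in the gas phase that comes to 5.2 kcal/mol.

Now the shifts of the barrier. What does the dispersion term do? At B3LYP-D3(BJ)/def2-SVP, in electronic energy, the D3(BJ) dispersion term lowers the barrier, counted from the minimum at the reactant end of the path, by 1.3 kcal/mol. And the remaining level? In electronic energy in the gas phase, the change from B3LYP-D3(BJ)/def2-SVP to M06-2X/def2-TZVP//B3LYP-D3(BJ)/def2-SVP raises the barrier, counted from the minimum at the reactant end of the path, by 5.0 kcal/mol.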